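Start with the groups on the reacting atoms in `[H]/[N:1]=[C:9](/[CH:2]=[N:6]\O)[NH:8]N>>N[NH:8][N:6](O)[CH:2]=[C:9]=[NH:1]`: you see C9 bonded to three neighbours, the imine nitrogen N1, the hydrazino nitrogen N8 and the carbon C2, and you see C2 bonded in turn to N6, which carries a hydroxy group. The class of this step gathers steps that start from one molecule, drawn from a public data set and recomputed at one level, in each of which, as here, a nitrogen-nitrogen bond forms, a carbon-nitrogen bond breaks, a carbon-carbon single bond becomes a double bond and a carbon-nitrogen double bond becomes a single bond. Membership goes by the changing bonds and by which of them share an atom, not by what else the molecule bears; the largest member has 9 non-hydrogen atoms. What is the reactant, then? It is a neutral open chain. N1 bears one hydrogen and is double-bonded to C9. C2 bears one hydrogen and is double-bonded to N6, and that end of the chain is an oxime. N8 bears one hydrogen and an amino group, and it is singly bonded to C9. Which bonds change? N8 is the atom shared by the bond that breaks and the bond that forms: the N8-C9 bond breaks and the N8-N6 bond forms. Count along the chain from C9 through C2 to N6: the hydrazino group stands on one end of that stretch in the reactant and on the other end in the product. C9-C2 rises to a double bond, and C2-N6 drops to a single bond. What about the saddle point? Four of the five labelled atoms form a ring there, and the other one lies outside it. And what do you get? A ketenimine, with C9 now double-bonded to both C2 and N1, and with N6 now bearing the hydroxy group, C2 and N8 on three single bonds. Both barriers count from the minimum at the reactant end of the path, at B3LYP-D3(BJ)/def2-SVP, with geometries and harmonic frequencies of that level, as an ideal gas at 298.15 K and 1 atm; in this class one molecule passes through the saddle point. A free energy of activation holds more than the electronic barrier: the changes in zero-point energy and thermal enthalpy, and the entropy change times minus the temperature. For this step the calculation gives 78.5 kcal/mol in electronic energy and 76.7 kcal/mol in free energy: its correction is -1.8 kcal/mol. 56 of this class's steps give a median correction of -1.5 kcal/mol; their middle four fifths span -2.5 kcal/mol to -0.6 kcal/mol; the step told here lies inside that range. Taking 1.5 kcal/mol off the electronic barrier of each of these steps gave the one in free energy to within 1.0 kcal/mol in at least four cases in five: the margin to keep. Here: 77.0 kcal/mol with the median correction, 76.7 kcal/mol by the calculation: 0.3 kcal/mol apart, inside the margin.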